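`CC(=O)[N-:2][N+:9](C)=[CH2:7].C[CH:4]=[CH2:5]>>CC(=O)[N:2]1[N:9](C)[CH2:7][CH2:5][C@H:4]1C`

`CC(=O)[N-:2][N+:9](C)=[CH2:7].O=C[CH:4]=[CH2:5]>>CC(=O)[N:2]1[N:9](C)[CH2:7][CH2:5][C@H:4]1C=O`

The two reactions shown share their class: either one, taken from left to right as drawn, is a 1,3-dipolar cycloaddition of an azomethine imine to an alkene.

The single change between the two reactions is the group on C4: the methyl member carries a methyl group there, the formyl member a formyl group. On the left-hand side of each reaction stand two molecules. One is the same in both members: the azomethine imine, an open chain in which N2, with an acetyl group and a formal negative charge, is bonded to N9, which has a methyl group, a formal positive charge and a double bond to the methylene carbon C7. The other is an alkene with its double bond between C4 and the terminal carbon C5. On the right-hand side of each reaction stands one neutral molecule. It has a saturated five-membered ring with two neighbouring nitrogens and three carbons. Two bonds are new there in both members: C7-C5 forms, and N2-C4 forms. The double bonds C7-N9 and C5-C4 each drop to a single bond, and the formal charges on N2 and N9 are gone. In the methyl member and the formyl member alike, the changed group sits directly on C4, an atom whose bonds change: on an alkene carbon on the left-hand side, and on the ring carbon bonded to N2 on the right-hand side.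

For both members the reaction energy is taken between the separate, relaxed molecules of the two sides, right-hand side less left-hand side; lower means further towards the negative; at 1.0 kcal/mol or less apart, two reaction energies are too close to call; the structures of reactants and products were optimised once, at B3LYP-D3(BJ)/def2-SVP, and both levels use them; only the level changes; the reaction energies stay electronic and in the gas phase.

The methyl member has a reaction energy of -49.0 kcal/mol at B3LYP-D3(BJ)/def2-SVP, the formyl member one of -46.9 kcal/mol: the methyl member is lower in reaction energy by 2.1 kcal/mol.

At ωB97M-V/def2-TZVP, -50.9 kcal/mol is computed as the reaction energy of the methyl member, -48.7 kcal/mol as that of the formyl member: the methyl member is lower in reaction energy by 2.2 kcal/mol.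

The difference, the formyl member's reaction energy less the methyl member's, is what a formal exchange would cost or give: the formyl member's reaction forwards together with the methyl member's backwards.

On going from B3LYP-D3(BJ)/def2-SVP to ωB97M-V/def2-TZVP the reaction energy of the methyl member shifts by -1.9 kcal/mol, the one of the formyl member by -1.8 kcal/mol: the difference goes from +2.1 kcal/mol to +2.2 kcal/mol, a change of 0.1 kcal/mol.

For 113 pairs from 146 reactions of the class, the median sizes are 1.9 kcal/mol for the shift of a reaction energy and 0.5 kcal/mol for the change of a difference; in eight pairs out of ten the change stays at 1.0 kcal/mol or less; a lower member is named at B3LYP-D3(BJ)/def2-SVP in 82 pairs; at ωB97M-V/def2-TZVP that member stays lower in 72, gives way in none, and the call is too close in 10; this pair is part of that count.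

In the case of one more pair from this class, carry the difference at B3LYP-D3(BJ)/def2-SVP over unchanged; eight times out of ten the difference at ωB97M-V/def2-TZVP lies within 1.0 kcal/mol of that; in 72 of the 82 ranked pairs the lower member stays the same; one reaction energy alone shifts by 1.9 kcal/mol in the median, at least double the 0.5 kcal/mol of a difference; the counts compare one setting with the other and give no verdict on either level.

In this pair the difference changes by 0.1 kcal/mol, within the rule's 1.0 kcal/mol; at B3LYP-D3(BJ)/def2-SVP as at ωB97M-V/def2-TZVP, the lower reaction energy belongs to the methyl member.

How often such an estimate holds was counted on some computed cases of the class; for further cases it may hold less often.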